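Trust nothing yet but the drawing. Begin at the reactant end of the path, with every bond as drawn: `Clc1cccc(-[c:7]2nc[cH:9][n:5][n:1]2)c1.c1coc([C:4]#[CH:6])n1>>Clc1cccc(-[c:7]2nc[cH:9][c:4](-c3ncco3)[cH:6]2)c1.[N:5]#[N:1]`. The left partner is a six-membered ring holding three nitrogens, with N1 and N5 bonded to each other. C7 sits between N1 and the third nitrogen and carries the chlorinated benzene ring. C9 is a ring carbon bearing hydrogen, bonded to N5. The right partner is an alkyne: C6 is its terminal carbon with hydrogen, and C4 carries a five-membered ring holding oxygen and nitrogen. Comparing the two sides, two bonds must form, C7-C6 and C9-C4, and two must break, C7-N1 and N5-C9. N1 and N5 depart as dinitrogen, and what remains is a six-membered ring with a single nitrogen.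

The step drawn here, read from left to right, is a Diels-Alder reaction of a triazine or pyridazine with an alkyne in which dinitrogen leaves in the same kinetic step. From the saddle point the path followed at this level leads down to the aromatic ring and dinitrogen and passes the bicyclic adduct's geometry without stopping at a minimum.

What the drawing leaves open is where the transition state lies on the path, how high it stands, and whether the bonds change together or one after the other. What follows is electronic energy at B3LYP-D3(BJ)/def2-SVP in the gas phase wherever nothing else is named, with each barrier counted from the complex of the two partners. By bond order is meant the Wiberg bond order in the IAO basis.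

Where on the path does the transition state lie? The transition state is reached at 16% of the stretch of the path in which the bonds change. How high does it stand? The calculation assigns it a barrier of 25.5 kcal/mol in electronic energy above the complex of the two partners at B3LYP-D3(BJ)/def2-SVP in the gas phase, alongside a barrier of 26.8 kcal/mol in electronic energy above the complex of the two partners at ωB97M-V/def2-TZVP//B3LYP-D3(BJ)/def2-SVP in the gas phase. How far along are the four bonds at that saddle point? The four forming and breaking bonds have made 21% of their change in bond order at the transition state, on average: by that measure (under 40% early, over 60% late) it is early; where it lies on the way, in per cent of the stretch, is another measure. Do C9-C4 and C7-C6 stand level there? C9-C4 and C7-C6 are about equally far along at the transition state. And C7-N1 against N5-C9? At the transition state, N5-C9 and C7-N1 are about equally far along.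

How do C7-C6 and C9-C4 stand once the saddle point lies behind them? At 26% of the stretch of the path in which the bonds change the electronic energy at B3LYP-D3(BJ)/def2-SVP in the gas phase is 15.6 kcal/mol above the complex of the two partners, with C7-C6 at 1.98 Å (bond order 0.63), C9-C4 at 1.85 Å (0.70), C7-N1 at 1.44 Å (1.05), N5-C9 at 1.44 Å (1.07).

Do the forming and the breaking bonds change together, or one after the other? Along the path C7-N1 lags behind C7-C6, and along the path N5-C9 lags behind C9-C4. By how much does C7-N1 trail C7-C6? C7-C6 has made half of its change by 28% of the stretch of the path in which the bonds change, and C7-N1 has made half of its change by 70% of that stretch. And N5-C9 against C9-C4? C9-C4 has made half of its change by 25% of that stretch, and N5-C9 has made half of its change by 72% of that stretch. The path runs in two stages through a single transition state, with no minimum between them.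

Turn to N1 and N5: how do C7-N1 and N5-C9 stand toward the close of the stretch? At 98% of the stretch of the path in which the bonds change the electronic energy at B3LYP-D3(BJ)/def2-SVP in the gas phase is 58.5 kcal/mol below the complex of the two partners, with C7-C6 at 1.42 Å (bond order 1.31), C9-C4 at 1.42 Å (1.29), C7-N1 at 2.27 Å (0.10), N5-C9 at 2.27 Å (0.11). The path goes on beyond the point at 98% of that stretch: the energy there is still 38.7 kcal/mol above the minimum at the product end of the path. The computed path has a reaction energy in electronic energy between the minima at the two ends of the path at B3LYP-D3(BJ)/def2-SVP in the gas phase that comes to -97.2 kcal/mol.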